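`C[Si](C)(C)[C:4]([CH:9]=[CH2:5])=[CH2:7].O=[N+]([O-])[CH:2]=[CH2:3]>>C[Si](C)(C)[C:4]1=[CH:9][CH2:5][C@@H:2]([N+](=O)[O-])[CH2:3][CH2:7]1`

`C[C:4]([CH:9]=[CH2:5])=[CH2:7].O=[N+]([O-])[CH:2]=[CH2:3]>>C[C:4]1=[CH:9][CH2:5][C@H:2]([N+](=O)[O-])[CH2:3][CH2:7]1`

Taken from left to right as drawn, each of the two reactions is a Diels-Alder reaction.

One group changes between the two drawings: C4 bears a trimethylsilyl group in the trimethylsilyl member and a methyl group in the methyl member. The left-hand side of each reaction holds two separate molecules. One is the diene, a four-carbon chain running C7, C4, C9, C5, with double bonds at C4-C7 and C5-C9. The other is nitroethene, with its double bond at C2-C3 and the nitro group on C2. The right-hand side of each reaction holds one molecule, a six-membered carbon ring running C4, C9, C5, C2, C3, C7. Two new bonds close that ring: C5-C2 forms and C7-C3 forms. C2-C3 drops to a single bond, C4-C7 drops to a single bond and C5-C9 drops to a single bond, while C9-C4 rises to a double bond. The changed group sits directly on C4 on both sides, an atom whose bonds change. On the left, C4 is an inner carbon of the diene, next to C7 and C9. On the right, C4 is one end of the ring's double bond. The group is attached to C4 through silicon in the trimethylsilyl member and through carbon in the methyl member.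

Neither the kind of energy nor the medium changes: each number is an electronic reaction energy in the gas phase; the structures of reactants and products were optimised once, at B3LYP-D3(BJ)/def2-SVP, and both levels use them; a difference of 1.0 kcal/mol or less is too close to call; above that, the lower reaction energy is the more negative or less positive one; either member's reaction energy is a difference between the separate, relaxed molecules of the two sides: right-hand side less left-hand side.

The trimethylsilyl member has a reaction energy of -52.6 kcal/mol at B3LYP-D3(BJ)/def2-SVP, the methyl member one of -51.8 kcal/mol, 0.8 kcal/mol from each other: no lower member is named.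

The trimethylsilyl member's reaction energy at B3LYP-D3(BJ)/def2-TZVP amounts to -45.1 kcal/mol, the methyl member's to -43.2 kcal/mol: the trimethylsilyl member is lower in reaction energy by 1.9 kcal/mol.

The difference, the methyl member's reaction energy less the trimethylsilyl member's, is what a formal exchange would cost or give: the methyl member's reaction forwards together with the trimethylsilyl member's backwards.

The shifts from B3LYP-D3(BJ)/def2-SVP to B3LYP-D3(BJ)/def2-TZVP are +7.5 kcal/mol (the trimethylsilyl member) and +8.6 kcal/mol (the methyl member); the difference reads +0.8 kcal/mol at B3LYP-D3(BJ)/def2-SVP and +1.9 kcal/mol at B3LYP-D3(BJ)/def2-TZVP and so changes by 1.1 kcal/mol.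

The count for this class covers 3,580 pairs built from 3,825 reactions: 0.4 kcal/mol is the median size of a difference's change, 7.7 kcal/mol that of a reaction energy's shift; in eight pairs out of ten the change is 0.9 kcal/mol or less; for the 2,304 pairs that can be ranked at B3LYP-D3(BJ)/def2-SVP, the ranking at B3LYP-D3(BJ)/def2-TZVP is the same in 2,049, reversed in 27 and too close to call in 228; this pair is one of the pairs counted for the class.

For a pair of the class that was not counted, take the difference as it stands at B3LYP-D3(BJ)/def2-SVP and use that value at B3LYP-D3(BJ)/def2-TZVP: eight pairs out of ten stay within 0.9 kcal/mol; of the 2,304 ranked pairs the ranking survives in 2,049; for a single reaction energy the median shift is 7.7 kcal/mol: at least twice a difference's 0.4 kcal/mol; agreement between the two settings is counted; the accuracy of either level is a separate matter.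

Held against that rule, this pair's difference changes by 1.1 kcal/mol, outside the rule's 0.9 kcal/mol; the call is too close at B3LYP-D3(BJ)/def2-SVP; at B3LYP-D3(BJ)/def2-TZVP the lower reaction energy belongs to the trimethylsilyl member.

How often such an estimate holds was counted on some computed cases of the class; for further cases it may hold less often.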